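The forecaster saw the drawn structures, the list of bonds that change, and the level and medium of the calculation; it saw no energy, no length and no bond order. The reactant `c1cncc(/[CH:4]=[CH:1]\[CH2:3][O:9][CH:5]=[CH2:2])c1` is an allyl vinyl ether. A pyridyl ring sits on C4, and the double bond between C1 and C4 is drawn cis. The product `c1cncc([C@H:4]([CH2:2][CH:5]=[O:9])[CH:1]=[CH2:3])c1` is an aldehyde in which C4 has become a tetrahedral carbon bearing the ring, a vinyl group and the methylene carbon C2. Read off the drawings, C2-C4 forms and O9-C3 breaks. In the same step C5-O9 rises to a double bond, C3-C1 rises to a double bond, C2-C5 drops to a single bond and C1-C4 drops to a single bond. The reacting atoms C2, C5, O9, C3, C1 and C4 form a ring of six atoms at the transition state, in a chair shape.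

From these structures the forecaster reasoned toward a barrier. It reasoned that the pyridyl ring is conjugated with the alkene in the reactant and that this stabilisation would be lost as C4 becomes tetrahedral. The barrier should therefore lie above that of an unsubstituted parent. The forecaster argued that the cis alkene would force the ring into a pseudoaxial position of the chair, which should add to the barrier. Against this, the forecaster thought that the ring could delocalise radical or cationic character arising at C4. The pyridine nitrogen was expected to matter little, being remote. For the geometry, the forecaster assumed that the breaking bond to oxygen would be further along than the forming bond between the carbons. It reasoned that the ring on C4 should make the transition state more dissociative and should lengthen the forming bond. The forecaster judged that the bond orders would be about evenly exchanged, so a central transition state was expected.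

The geometry of the saddle point comes before its energy. The breaking bond starts with O9-C3 at 1.42 Å at the reactant end of the path, and the optimised saddle point has O9-C3 at 1.98 Å at the transition state. The forecast of 1.95 Å for O9-C3 came out 0.03 Å too short, which counts as a hit. The new bond ends with C2-C4 at 1.55 Å at the product end of the path, while the saddle point shows C2-C4 at 2.41 Å at the transition state. On this distance, the forecast of 2.30 Å for C2-C4 came out 0.11 Å too short, which counts as a hit.

How far has each bond come? As a convention, by bond order is meant the Wiberg bond order in the IAO basis, by charge the IAO charge, at B3LYP-D3(BJ)/def2-SVP. The computed structure has O9-C3 with a bond order of 0.38 at the transition state and C2-C4 with a bond order of 0.29. In terms of progress, O9-C3 has covered 60% of the way to its product bond order, and C2-C4 has covered 30% of the way to its product bond order. For the pair, the two forming and breaking bonds have made 45% of their change in bond order on average. Regarding the place of the saddle point on the path, the blind forecast that the transition state would be central holds: the transition state is central.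

The energies remain. Throughout, the level is ωB97M-V/def2-TZVP//B3LYP-D3(BJ)/def2-SVP in the gas phase and the energies are given in electronic energy, unless something else is named; a barrier is counted from the reactant at its lowest located minimum. The rearrangement comes with a reaction energy of -14.5 kcal/mol in electronic energy between the separate, relaxed molecules of the two sides at ωB97M-V/def2-TZVP//B3LYP-D3(BJ)/def2-SVP in the gas phase. The climb to the chair is a 36.1 kcal/mol barrier in electronic energy above the reactant at its lowest located minimum at ωB97M-V/def2-TZVP//B3LYP-D3(BJ)/def2-SVP in the gas phase. The blind forecast of 30.0 kcal/mol for the barrier in electronic energy above the reactant at its lowest located minimum at ωB97M-V/def2-TZVP//B3LYP-D3(BJ)/def2-SVP in the gas phase came out 6.1 kcal/mol too low.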